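A: Take this drawing: `S(c1ccc(OCC)c(-c2nc3c([c:2]([nH:3]2)=[O:8])n(nc3C)C)c1)(=O)(N1CCN(CC1)C)=O.[OH2:4]>>O(c1c(cc(S(=O)(=O)N2CCN(CC2)C)cc1)-c1nc2c([c:2]([OH:8])[n:3]1)n(nc2C)C)CC.[OH2:4]`. The forecaster was given the structures, the changing bonds, the method and the questions, and no number. The forecaster pictured one water molecule bridging N3 and O8.

B: And the step itself?

A: The drawing shows a proton shift from a nitrogen to the oxygen of the carbonyl group beside it, with water carrying the proton.

B: What would that bridge buy?

A: The forecaster reasoned that a four-membered shift would be costly if the water were absent. It expected the bridge to give nearly linear proton transfers.

B: What should stand against that gain?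

A: The forecaster argued that no charge separation could be stabilised in the gas phase. It reasoned that both protons would have to move in one concerted event. It also expected the two well-bound contacts between water and substrate to need distorting.

B: How should the two protons sit at the transition state?

A: The forecaster thought that O8 would be a good base and water a poor acid. It reasoned that N3-H3 would be the more acidic bond. It argued that nitrogen would hold a shared proton at a longer distance than oxygen would. N3-H3 should be strongly stretched, and H4 should sit about evenly between O8 and O4.

B: Good. On to the calculation. What energies are we reading?

A: Values are gas-phase electronic energy, counted from the two partners' complex. The origin of the structures and energies is a neural network potential named OrbMol v2. The potential imitates ωB97M-V with def2-TZVPD. A small network taught on similar steps at the potential's target DFT level corrected each electronic energy.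

B: How high is the barrier?

A: The calculation arrives at a 20.3 kcal/mol barrier. The blind forecast of 17.0 kcal/mol for the barrier lies 3.3 kcal/mol under the calculated value. Just one starting conformer and arrangement of the partners was followed.

B: And the two sides of the step?

A: Between them stands an 8.1 kcal/mol reaction energy, between the two end minima, where the products lie together as one complex.

B: Now the bonds at the water's oxygen. What are their lengths?

A: For H4-O4 the calculation shows an H4-O4 distance of 0.98 Å in the path's first minimum and an H4-O4 distance of 1.25 Å at the saddle point. H3-O4 comes with H3-O4 at 1.22 Å in the transition state and an H3-O4 distance of 0.98 Å in the path's last minimum.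

B: What do the bond orders say?

A: Bond orders are of Wiberg's kind, by GFN2-xTB. Around H3 the computation yields a bond order of 0.41 for N3-H3 in the transition state and a bond order of 0.46 for H3-O4. Around H4 stand a bond order of 0.44 for O8-H4 and a bond order of 0.40 for H4-O4. The bond from the ring carbon to the carbonyl oxygen shows a bond order of 1.32 for C2-O8.

B: What length does N3-H3 have?

A: The computed structures give N3-H3 at 1.02 Å in the path's first minimum and an N3-H3 distance of 1.28 Å at the saddle point. The guess of 1.28 Å for N3-H3 is exactly the calculated value.

B: And O8-H4?

A: Here the structures give an O8-H4 length of 0.99 Å at the end of the path and an O8-H4 distance of 1.19 Å at the saddle point. The guess of 1.20 Å for O8-H4 is 0.01 Å longer than the calculated value. Electronic energies include no zero-point energy, and a hydrogen moves in this step. The drawing leaves out a hydrogen bond from H3 to a bridging oxygen, present at the start and at the end.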